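`CC[C:5]#[C:1][CH2:2][O:8][S@@:3](=O)CC`

Today you watch one position only: the group on C5. Seven groups are tried there: ethyl, 4-methoxyphenyl, cyclopropyl, pentafluorophenyl, methoxymethyl, tert-butyl and 4-nitrophenyl. What stays the same around that position? Start from the ethyl member and its labelled reaction: `CC[C:5]#[C:1][CH2:2][O:8][S@@:3](=O)CC>>CC[C:5](=[C:1]=[CH2:2])[S@:3](=O)(CC)=[O:8]`. In every member S3 sits on O8, O8 on C2, C2 on C1, and C1 is triply bonded to C5. The new bond C5-S3 forms and C2-O8 breaks in the same step. C1-C2 rises to a double bond, and O8-S3 rises to a double bond. In the product C5, C1 and C2 stand in a chain of two double bonds. At the transition state the reacting atoms C5, C1, C2, O8 and S3 form a ring of five atoms.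

Where does the variation sit? Directly on C5, the atom that receives the new bond to S3. You can sort the seven by what C5 carries. In three members C5 holds a benzene ring. In the 4-methoxyphenyl and 4-nitrophenyl members a single group stands opposite the point of attachment, and the pentafluorophenyl member, `CC[S@:3](=O)[O:8][CH2:2][C:1]#[C:5]c1c(F)c(F)c(F)c(F)c1F`, has fluorine on all five free ring positions. In the other four C5 holds a saturated carbon: a ring carbon in the cyclopropyl member, a methylene carbon in the ethyl member, a quaternary carbon in the tert-butyl member, and a methylene carbon with an oxygen on it in the methoxymethyl member, `CC[S@@](=O)OCC#CCOC`.

How high is the climb for each group? One convention comes first: what follows is electronic energy at ωB97M-V/def2-TZVP on geometries from B3LYP-D3(BJ)/def2-SVP in the gas phase wherever nothing else is named, with each barrier counted from the minimum at the reactant end of the path. Take two groups of different kinds: the barrier in electronic energy above the minimum at the reactant end of the path at ωB97M-V/def2-TZVP//B3LYP-D3(BJ)/def2-SVP in the gas phase for the ethyl member, 33.4 kcal/mol, and that for the 4-methoxyphenyl member, 32.6 kcal/mol, are about the same. Now set a saturated ring beside a fluorinated one: the barrier in electronic energy above the minimum at the reactant end of the path at ωB97M-V/def2-TZVP//B3LYP-D3(BJ)/def2-SVP in the gas phase for the pentafluorophenyl member, 25.7 kcal/mol, is lower than that for the cyclopropyl member, 32.5 kcal/mol. The next pair puts the nitro ring beside the tert-butyl group: the barrier in electronic energy above the minimum at the reactant end of the path at ωB97M-V/def2-TZVP//B3LYP-D3(BJ)/def2-SVP in the gas phase for the 4-nitrophenyl member, 26.2 kcal/mol, is lower than that for the tert-butyl member, 31.7 kcal/mol. And the seventh group? In the calculation, the lowest barrier in electronic energy above the minimum at the reactant end of the path at ωB97M-V/def2-TZVP//B3LYP-D3(BJ)/def2-SVP in the gas phase in the series is 20.9 kcal/mol, for the methoxymethyl member. The seven barriers cover a range of 12.5 kcal/mol between the lowest and the highest value of the barrier in electronic energy above the minimum at the reactant end of the path at ωB97M-V/def2-TZVP//B3LYP-D3(BJ)/def2-SVP in the gas phase in the series.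

Which other quantity moves along with these barriers? Begin with the bond being made, C5-S3, at the transition state. In rising order of the length of C5-S3 at the transition state: the methoxymethyl member, 1.89 Å, and the pentafluorophenyl member, 1.92 Å, about the same; the 4-nitrophenyl member, 1.98 Å; the tert-butyl member, 2.33 Å, and the ethyl member, 2.34 Å, about the same; the 4-methoxyphenyl member, 2.39 Å, and the cyclopropyl member, 2.39 Å, about the same. Does that distance go along with the barrier? Among the seven members, in every pair that differs in both, the lower barrier in electronic energy above the minimum at the reactant end of the path at ωB97M-V/def2-TZVP//B3LYP-D3(BJ)/def2-SVP in the gas phase goes with the shorter C5-S3 distance at the transition state; in two further pairs the barrier differs though that distance does not. Now the bond orders. By bond order is meant the Wiberg bond order in the IAO basis, at B3LYP-D3(BJ)/def2-SVP. How much of its change has the breaking bond C2-O8 made? In rising order of the share of its change in bond order that C2-O8 has made at the transition state: the 4-nitrophenyl member, 21%; the methoxymethyl member, 29%, and the pentafluorophenyl member, 32%, about the same; the tert-butyl member, 53%, and the ethyl member, 55%, and the 4-methoxyphenyl member, 56%, and the cyclopropyl member, 57%, about the same.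

Now look at the forming bond, group by group. C5-S3 has covered 92% of the way to its product bond order at the transition state of the methoxymethyl member, and the transition state of the methoxymethyl member is late. C5-S3 has covered 92% of the way to its product bond order at the transition state of the pentafluorophenyl member, and the transition state of the pentafluorophenyl member is late. C5-S3 has covered 80% of the way to its product bond order at the transition state of the 4-nitrophenyl member, while the transition state of the 4-nitrophenyl member is central. Turn to the cyclopropyl group: C5-S3 has covered 36% of the way to its product bond order at the transition state of the cyclopropyl member, and the transition state of the cyclopropyl member is central.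

Which of the two bonds has come further in these members? At the transition state of the methoxymethyl member, C5-S3 is further along than C2-O8. At the transition state of the 4-nitrophenyl member, C5-S3 is further along than C2-O8. At the transition state of the cyclopropyl member, C5-S3 is less advanced than C2-O8, and at the transition state of the 4-methoxyphenyl member, C5-S3 is less advanced than C2-O8.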